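Look at what sits on the reacting atoms in `[H]/N=[C-:9]/[N+:2](=[N:7]/C)/[CH:1]=N/[H]>>[H]/N=[C:9](/[CH:1]=N/[H])\[N:2]=[N:7]\C`: C9 is doubly bonded to an imine nitrogen that bears a hydrogen, C1 is the carbon of a second imine group and bears one hydrogen of its own, and N2 stands between them, doubly bonded to N7, which carries a methyl group. This step is classed by the bonds that change in it: a carbon-carbon bond forms and a carbon-nitrogen bond breaks; the other members are steps that start from one molecule, taken from a public data set and computed anew, that share this pattern. For the class it counts which bonds change and which of them share an atom, nothing else in the molecule; no member has more than 10 non-hydrogen atoms. What is this reactant? It is one acyclic molecule of seven non-hydrogen atoms, three carbons and four nitrogens. Where do the formal charges stand? The minus charge is on C9, whose neighbours are the imine nitrogen and N2; the plus charge is on N2, whose neighbours are C9, C1 and N7. Which bonds change? C1-N2 breaks and C9-C1 forms in the same step, and both C9 and C1 start out attached to N2. What is new in the product? C9 now bears the imine nitrogen, N2 and C1 as a neutral carbon, and N2 bears C9 and N7 as a neutral nitrogen. The two barriers are taken from the minimum at the reactant end of the path; one level serves throughout, B3LYP-D3(BJ)/def2-SVP in the gas phase, for geometries and harmonic frequencies too; in this class one molecule passes through the saddle point. Zero-point energy is what a molecule's vibrations keep at absolute zero; a barrier takes in its change from starting point to saddle point. This step's barrier goes from 26.1 kcal/mol in electronic energy to 24.3 kcal/mol with zero-point energy: by -1.8 kcal/mol. -1.7 kcal/mol is the median correction over 135 of the class's steps, and -2.8 kcal/mol to -1.0 kcal/mol holds four in five of them; the step told here lies inside that range. With 1.7 kcal/mol taken off, the electronic barrier met the barrier with zero-point energy within 1.1 kcal/mol in at least four of five counted steps; the same serves for a further step of the class. The rule's answer for this step is 24.4 kcal/mol, the calculated barrier 24.3 kcal/mol; they part by 0.1 kcal/mol: inside the margin.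

How often such an estimate holds was counted on some computed cases of the class; for further cases it may hold less often.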